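The bonds to be made and broken are named by the atom labels of the reaction as drawn: `c1coc([CH2:5][OH:9])n1.C[CH:6]=[O:2]>>c1coc([CH:5]=[O:9])n1.C[CH2:6][OH:2]`. As drawn, from left to right, this step is an uncatalysed transfer of two hydrogens from an alcohol to a carbonyl group. The alcohol is `c1coc([CH2:5][OH:9])n1`, an oxazole that carries a hydroxymethyl group. Its ring has five members: two carbons that each bear a hydrogen, the ring oxygen, the ring nitrogen, and, between those two heteroatoms, the carbon that carries the side chain. The side-chain carbon is C5. It bears the ring, the hydroxyl oxygen O9, the hydrogen H5 and a second hydrogen, which stays where it is; O9 bears H9. The carbonyl compound is `C[CH:6]=[O:2]`, acetaldehyde. Its carbonyl carbon C6 bears a methyl group and one hydrogen and is joined by a double bond to O2, which bears nothing else. Neither molecule carries a formal charge. Two bonds have to break, both in the alcohol: H5-C5 and O9-H9. Two have to form, both at the carbonyl group of acetaldehyde: H5-C6 and H9-O2. C5-O9 rises to a double bond, and C6-O2 drops to a single bond. The oxazole ring and the methyl group hold no bond that changes. The new aldehyde `[O:9]=[CH:5]c1ncco1` has C5 bearing the ring, one hydrogen and a double bond to O9. The new alcohol `C[CH2:6][OH:2]`, ethanol, has C6 bearing the methyl group, two hydrogens and O2, and O2 now bears the former H9. The geometries come from B3LYP-D3(BJ)/def2-SVP; the barriers, electronic energies in the gas phase, count from the separated molecules. This step's barrier is 22.4 kcal/mol at B3LYP-D3(BJ)/def2-SVP and 26.6 kcal/mol at B3LYP-D3(BJ)/def2-TZVP: it moves by +4.2 kcal/mol. The class's own record, 123 steps computed alike: a median move of +5.5 kcal/mol, eight of ten from +4.4 kcal/mol to +6.3 kcal/mol: this step lies under the lower end of that span. In eight of ten or more of these steps the class's median, added to the barrier at B3LYP-D3(BJ)/def2-SVP, gave the barrier at B3LYP-D3(BJ)/def2-TZVP to within 1.1 kcal/mol: on a next step of the class computed alike allow for that much. This step's own sum, 27.9 kcal/mol, misses its barrier at B3LYP-D3(BJ)/def2-TZVP by 1.3 kcal/mol: more than the allowance; taken as it is, the barrier at B3LYP-D3(BJ)/def2-SVP misses that at B3LYP-D3(BJ)/def2-TZVP by 4.2 kcal/mol; this step is one of the 123 steps counted.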